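Look at the two bonds that have to be made in `c1cc([C:8]([CH:3]=[C:4]=[O:6])=[O:10])ccn1.C[C:1]#[CH:7]>>C[c:1]1[c:4](=[O:6])[cH:3][c:8](-c2ccncc2)[o:10][cH:7]1`: O10-C7 and C4-C1. As drawn, from left to right, this step is a [4+2] cycloaddition of an alpha-oxoketene with an alkyne to a 4H-pyran-4-one.

Take the partners one at a time, with the drawing in front of you. In `[O:6]=[C:4]=[CH:3][C:8](=[O:10])c1ccncc1` the chain runs from the pyridine ring to C8, which carries O10 as a carbonyl oxygen, then to C3, then to C4, which carries O6 as the ketene oxygen. In `[CH:7]#[C:1]C` the triple bond joins C1, which bears the methyl group, to C7, which bears a hydrogen. So O10 has to bond to C7, and C4 has to bond to C1.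

The product `C[c:1]1[cH:7][o:10][c:8](-c2ccncc2)[cH:3][c:4]1=[O:6]` holds a six-membered ring with one oxygen in it. Go round that ring and you meet O10, C8, C3, C4, C1 and C7, with the pyridine ring still on C8 and the methyl group still on C1. Bond orders are Wiberg bond orders in the IAO basis. Keep that in mind for the other bonds that the drawing moves. As drawn, C8-C3 rises to a double bond, and O10-C8 and C3-C4 each drop to a single bond. C7-C1 is triple on the left of the arrow and double on the right. C4 carries O6 on both sides.

Now follow the path from the reactant end, and take one convention along for its energies: unless something else is named, an energy here is an electronic energy at B3LYP-D3(BJ)/def2-SVP in the gas phase, and a barrier is counted from the complex of the two partners. Where does the transition state lie? The transition state comes at 34% of the stretch of the path in which the bonds change. How high does it stand? The calculation finds a 20.9 kcal/mol barrier in electronic energy above the complex of the two partners at B3LYP-D3(BJ)/def2-SVP in the gas phase for this saddle point. Recomputing the energy on that geometry gives a 27.3 kcal/mol barrier in electronic energy above the complex of the two partners at ωB97M-V/def2-TZVP//B3LYP-D3(BJ)/def2-SVP in the gas phase. How far have the bond changes come at that point? Judged by how far the bond changes have come at the transition state, 24% on average (under 40% early, over 60% late), the transition state is early; the per cent of the stretch says where it lies on the way, which is another measure.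

Now turn to the atoms of the new ring. How do C4-C1 and O10-C7 stand at the middle of the stretch? 50% into the stretch of the path in which the bonds change, the electronic energy at B3LYP-D3(BJ)/def2-SVP in the gas phase stands at 16.2 kcal/mol above the complex of the two partners; O10-C7 is 2.06 Å long (bond order 0.40), C4-C1 is 1.88 Å long (0.58). Stay with C4, C1, O10 and C7. And at the last point we take along the stretch, how do those two bonds stand? 97% into that stretch the energy stands at -34.7 kcal/mol; O10-C7 is 1.49 Å long (bond order 0.98), C4-C1 is 1.51 Å long (1.00). Mind that the point at 97% of that stretch is not the path's end: its energy stands 23.5 kcal/mol above the minimum at the product end of the path. The calculation gives a reaction energy of -58.2 kcal/mol in electronic energy between the minima at the two ends of the path at B3LYP-D3(BJ)/def2-SVP in the gas phase.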